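In `[BH3-:9][NH3+:7].COc1cccc([C:4](C(F)(F)F)=[O:3])c1>>[BH2:9][NH2:7].COc1cccc([C@@H:4](C(F)(F)F)[OH:3])c1` H7-O3 and H9-C4 form, H7-N7 and B9-H9 break. H9 goes from B9 to C4. H7 goes from N7 to O3. C4-O3 drops to a single bond. That is the whole job, and I hold on to it.

Now the one change. I replace the ketone `COc1cccc([C:4](=[O:3])C(F)(F)F)c1` with the ketone `CC(C)(C)[C:4](=[O:3])C(F)(F)F`. The other molecule, `[BH3-][NH3+]`, stays as it is. The trifluoromethyl group stays on C4 as well. The group that differs is the second one on C4: 3-methoxyphenyl in one member, tert-butyl in the other. C4 gains a bond in this step. The change sits directly on a reacting atom.

I have three questions. What happens to the barrier? What happens to the new bond at the changed carbon? Do the two moving hydrogens keep their relation to each other? I leave these open and take them in turn.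

I need the energy convention before the barrier: barriers are counted from the separated molecules; unless something else is named they are given in electronic energy, in the gas phase, at ωB97M-V/def2-TZVP//B3LYP-D3(BJ)/def2-SVP. Now I can compare the two members. In the calculation, from the 3-methoxyphenyl member to the tert-butyl member the barrier in electronic energy above the separated molecules at ωB97M-V/def2-TZVP//B3LYP-D3(BJ)/def2-SVP in the gas phase goes down by 3.2 kcal/mol, from 2.9 kcal/mol to -0.3 kcal/mol.

Next I look inside each transition state. To judge the progress of each bond I fix the scheme: the bond orders are of Wiberg's kind, in the IAO basis and the charges are IAO charges, at B3LYP-D3(BJ)/def2-SVP.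

I start at the changed atom. The bond to ask about is H9-C4, and I hold it against H7-N7. H9-C4 is further along than H7-N7 at the transition state of the 3-methoxyphenyl member. For the other member, H9-C4 is further along than H7-N7 at the transition state of the tert-butyl member.

Now B9-H9, the other end of that hydrogen's move. I set it against H7-N7. At the transition state of the 3-methoxyphenyl member, H7-N7 is less advanced than B9-H9. At the transition state of the tert-butyl member, B9-H9 is further along than H7-N7. I also set it against H7-O3. B9-H9 is further along than H7-O3 at the transition state of the 3-methoxyphenyl member. At the transition state of the tert-butyl member, B9-H9 is further along than H7-O3.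

That leaves the hydrogen travelling from nitrogen to oxygen. How do its two bonds stand relative to each other? H7-O3 and H7-N7 are about equally far along at the transition state of the 3-methoxyphenyl member. At the transition state of the tert-butyl member, H7-O3 and H7-N7 are about equally far along.

Where on the path do the two saddle points lie? The transition state is early in both members.

How do the two members compare overall at that point, in progress, in charges and in evenness? The two members are about the same in the mean share of their change in bond order that the four forming and breaking bonds have made, the charge on H7, the charge on N7, the charge on B9, the charge on H9, the charge on C4, the charge on O3 and the synchronicity, all at the transition state.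

Where does the step end? By the calculation, the reaction energy in electronic energy between the separate, relaxed molecules of the two sides at ωB97M-V/def2-TZVP//B3LYP-D3(BJ)/def2-SVP in the gas phase for the 3-methoxyphenyl member, -26.6 kcal/mol, is higher than that for the tert-butyl member, -28.2 kcal/mol.

One pair of barriers remains for me to read: the barrier in electronic energy above the separated molecules at B3LYP-D3(BJ)/def2-SVP in the gas phase for the 3-methoxyphenyl member, -3.0 kcal/mol, is higher than that for the tert-butyl member, -6.4 kcal/mol.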